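As drawn, the nitrile oxide `N#C[C:1]#[N+:5][O-:4]` carries a cyano group on its carbon terminus C1, which is triply bonded to N5, and N5 bears the oxide oxygen O4. The partner `[CH2:2]=[CH:9]SC` is an alkene in which C9 holds a methylthio group and C2 is an unsubstituted methylene end. In the product `CS[C@H:9]1[CH2:2][O:4][N:5]=[C:1]1C#N` a five-membered ring has closed. C1-C9 forms and O4-C2 forms, C1-N5 drops to a double bond, and C9-C2 drops to a single bond. The cyano-bearing carbon is thereby joined to the sulfur-bearing carbon, and the oxygen to the methylene end.

From these structures the forecaster reasoned that the cyano group should make the carbon terminus of the dipole strongly electron-seeking. It reasoned that the sulfur substituent should push the alkene's filled orbital toward C2, so that the matched pairing would join C1 to C2. The forecaster judged the orientation asked about to be the mismatched one and expected it to cost something on the way up. It thought that this penalty should stay limited, since so activated a dipole would react easily in any case. For the reaction energy, the forecaster argued that giving up the alkene's pi bond and part of the dipole's pi bonding in return for two sigma bonds should release much energy.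

Before any value is quoted its convention has to be fixed: the level is ωB97M-V/def2-TZVP//B3LYP-D3(BJ)/def2-SVP in the gas phase and the energies are given in electronic energy, unless something else is named; a barrier is counted from the separated molecules. For this saddle point the calculation finds a barrier of 14.5 kcal/mol in electronic energy above the separated molecules at ωB97M-V/def2-TZVP//B3LYP-D3(BJ)/def2-SVP in the gas phase. On the height of the step, the blind forecast of 12.0 kcal/mol for the barrier in electronic energy above the separated molecules at ωB97M-V/def2-TZVP//B3LYP-D3(BJ)/def2-SVP in the gas phase came out 2.5 kcal/mol too low. The blind forecast of -44.0 kcal/mol for the reaction energy in electronic energy between the separate, relaxed molecules of the two sides at ωB97M-V/def2-TZVP//B3LYP-D3(BJ)/def2-SVP in the gas phase came out 8.1 kcal/mol too high.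

The same saddle point can be quoted in other kinds of energy. With vibrational corrections, going from electronic energy to electronic energy with zero-point energy at B3LYP-D3(BJ)/def2-SVP in the gas phase moves the barrier, counted from the separated molecules, by 0.4 kcal/mol, which counts as about the same. As for the enthalpy, going from electronic energy to enthalpy at B3LYP-D3(BJ)/def2-SVP in the gas phase moves the barrier, counted from the separated molecules, by 0.3 kcal/mol, which counts as about the same. The free energy is another matter: going from electronic energy to free energy (harmonic, 1 atm) at B3LYP-D3(BJ)/def2-SVP in the gas phase raises the barrier, counted from the separated molecules, by 11.3 kcal/mol. When the low modes are treated after Grimme, the computed result is a barrier of 26.2 kcal/mol in free energy (low modes after Grimme, 1 atm) above the separated molecules at ωB97M-V/def2-TZVP//B3LYP-D3(BJ)/def2-SVP in the gas phase.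

What remains is the standard state. The standard state of a free energy for a dissolved species refers every species to a fixed molar concentration, whereas the gas convention refers it to a fixed pressure. In the harmonic treatment, the molar convention leaves a barrier of 23.9 kcal/mol in free energy (harmonic, 1 M) above the separated molecules at ωB97M-V/def2-TZVP//B3LYP-D3(BJ)/def2-SVP in the gas phase.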